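`O=c1o[cH:8][c:2](C(F)(F)F)[cH:1][cH:6]1.CC(C)(C)[C:5]#[CH:7]>>CC(C)(C)[C:5]1=[CH:7][C@H:6]2C(=O)O[C@@H:8]1[C:2](C(F)(F)F)=[CH:1]2`

`C[c:2]1[cH:1][cH:6]c(=O)o[cH:8]1.CC(C)(C)[C:5]#[CH:7]>>CC(C)(C)[C:5]1=[CH:7][C@@H:6]2C(=O)O[C@H:8]1[C:2](C)=[CH:1]2`

As drawn, from left to right, either reaction is a Diels-Alder reaction of a 2-pyrone with an alkyne.

The single change between the two structures is the group on C2: the trifluoromethyl member carries a trifluoromethyl group there, the methyl member a methyl group. Each pyrone is a six-membered ring of five carbons and one oxygen, and one of the ring carbons bears the carbonyl oxygen of the lactone. Going round the ring from the ring oxygen, one meets C8, C2, C1 and C6, and C6 is bonded to the carbonyl carbon. These four carbons make up the diene. The partner in both reactions is the same terminal alkyne: C7 bears a hydrogen and C5 bears a tert-butyl group. Two bonds form, C6-C7 and C8-C5, and no bond breaks as drawn. C1-C2 rises to a double bond, while C6-C1 and C2-C8 each drop to a single bond. C7-C5 is a triple bond in the alkyne and a double bond in the product. The varied group stands on C2, an atom that forms no new bond. C2 is next to C8, which forms C8-C5, and C1 lies between C2 and C6. Each product is a bridged bicyclic lactone: a new six-membered ring of carbon atoms with two carbon-carbon double bonds, spanned by the lactone unit.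

The kind of energy and the medium stay the same throughout: electronic energy, in the gas phase; the energies at both levels rest on the geometries optimised at B3LYP-D3(BJ)/def2-SVP; for either member a barrier is the height above the separated molecules; a gap is called only where it is larger than 1.0 kcal/mol. The trifluoromethyl member comes to a barrier of 17.6 kcal/mol at B3LYP-D3(BJ)/def2-SVP, the methyl member to one of 19.7 kcal/mol; the trifluoromethyl member's is the lower by 2.1 kcal/mol. The barriers at B3LYP-D3(BJ)/def2-TZVP are 22.2 kcal/mol for the trifluoromethyl member and 23.1 kcal/mol for the methyl member; with 0.9 kcal/mol between the two, the barriers are too close to call. With the change of level the trifluoromethyl member's barrier moves by +4.6 kcal/mol and the methyl member's by +3.4 kcal/mol: the gap (the methyl member's barrier less the trifluoromethyl member's) goes from +2.1 kcal/mol to +0.9 kcal/mol and so moves by 1.2 kcal/mol. With 533 pairs of 315 reactions of this class counted, the sizes of the moves have these medians: 3.7 kcal/mol for a barrier, 0.5 kcal/mol for a gap; for eight of ten gaps the move is 1.0 kcal/mol or less; where the gap is called at B3LYP-D3(BJ)/def2-SVP, in 344 pairs, the order holds at B3LYP-D3(BJ)/def2-TZVP in 296, turns in none and is too close to call in 48; this pair is one of those counted. As for a further pair of this class, the gap at B3LYP-D3(BJ)/def2-SVP stands for the gap at B3LYP-D3(BJ)/def2-TZVP, give or take 1.0 kcal/mol in eight cases of ten; the barriers themselves move at least twice as far: 3.7 kcal/mol in the median against 0.5 kcal/mol; none of these numbers says how accurate either level is. With 1.2 kcal/mol, the move of this pair's gap lies beyond the 1.0 kcal/mol that eight of ten keep; the order of the two is called at B3LYP-D3(BJ)/def2-SVP and too close to call at B3LYP-D3(BJ)/def2-TZVP.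

How often such an estimate holds was counted on some computed cases of the class; for further cases it may hold less often.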